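`C[C:5](C)([OH:3])[C@@:2](C)(O)[C:6](N)=O`

The bonds to be made and broken all lie among the labelled atoms C2, C5, C6 and O3 of the reaction `C[C:5](C)([OH:3])[C@@:2](C)(O)[C:6](N)=O>>C[C:5](C)=[C:2](C)O.N[C:6](=O)[OH:3]`. A class here gathers steps in which the same bonds change; in this step a carbon-oxygen bond forms, a carbon-carbon bond breaks, a carbon-oxygen bond breaks and a carbon-carbon single bond becomes a double bond; its fellow members are steps that start from one molecule, from two public data sets, recomputed here. The class takes in which changing bonds share an atom and leaves out all else in a structure; in size the members go up to 10 non-hydrogen atoms. The reactant is a primary amide whose open chain carries hydroxyl groups on two neighbouring carbons, C2 and C5. C6 is the amide carbon: it bears the carbonyl oxygen and an amino group and is joined to C2. C2 is the stereocentre of the molecule as drawn, and its four substituents are C5, C6, a methyl group and a hydroxyl group. C5 carries two methyl groups and the hydroxyl group whose oxygen is O3. Neither C2 nor C5 bears a hydrogen. C6-O3 forms, a new bond from the hydroxyl oxygen on C5 to the amide carbon. C5-O3 breaks, and C2-C6 breaks in the same step, which parts the amide carbon from the chain. C2-C5 rises to a double bond. At the saddle point the reacting atoms C2, C5, O3 and C6 make up a ring of four atoms. One molecule gives two. The first product is an enol, in which the new double bond joins C2 and C5, with a hydroxyl group and a methyl group on C2 and two methyl groups on C5. The second product is carbamic acid, in which C6 now bears O3 as a hydroxyl group beside the carbonyl oxygen and the amino group. Geometries from B3LYP-D3(BJ)/def2-SVP; on them electronic energies in the gas phase, barriers from the minimum at the reactant end of the path. This step's barrier is 74.4 kcal/mol at M06-2X/def2-TZVP and 71.7 kcal/mol at ωB97M-V/def2-TZVP: it moves by -2.7 kcal/mol. The class's own record, 343 steps computed alike: a median move of -2.2 kcal/mol, eight of ten from -3.1 kcal/mol to -0.5 kcal/mol: this step lies inside that span. Take the barrier at M06-2X/def2-TZVP of a next step computed alike and add the median of its class; the barrier at ωB97M-V/def2-TZVP should lie within 1.7 kcal/mol of that: in the class itself that held for eight of ten or more of the steps. This step itself: 74.4 kcal/mol at M06-2X/def2-TZVP against 71.7 kcal/mol at ωB97M-V/def2-TZVP, 2.7 kcal/mol apart; with the median added 72.2 kcal/mol, 0.5 kcal/mol apart: within the allowance. This step is itself among the 343 steps counted.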